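Three bonds have to be made or broken in `COc1ccccc1[CH2:4][CH2:9][S@@:8](C)=[O:7]>>COc1ccccc1[CH:4]=[CH2:9].C[S:8][OH:7]`: H4-O7 forms, while H4-C4 and C9-S8 break. The step drawn here, read from left to right, is a sulfoxide syn elimination. The reactant, `COc1ccccc1[CH2:4][CH2:9][S@@:8](C)=[O:7]`, is one molecule, an aryl ethyl methyl sulfoxide: a benzene ring bears a methoxy group and, on the adjacent ring carbon, a two-carbon chain that runs from C4 to C9 and ends at the sulfinyl sulfur S8. C4 is the benzylic carbon, and H4 is one of its two hydrogens. C9 is a methylene carbon, and its bond to S8 is the only link between the sulfur and the chain. O7 is the sulfinyl oxygen, drawn double-bonded to S8, and S8 is drawn as a stereocentre of defined configuration. The product side holds two molecules. The first, `[CH2:9]=[CH:4]c1ccccc1OC`, is ortho-methoxystyrene, whose vinyl group is made of C4 and C9. The two bonds that break sit on these adjacent carbons, one on each, and C4-C9 rises to a double bond. The second, `C[S:8][OH:7]`, is methanesulfenic acid, in which O7 carries the former H4 and a single bond, as drawn, joins O7 to S8. S8 has two bonds in this drawing and is no longer a stereocentre. All species are drawn neutral, with no formal charge on any atom. Everything here is at B3LYP-D3(BJ)/def2-SVP in the gas phase, the geometries and harmonic frequencies too; both reaction energies are differences between the separate, relaxed molecules of the two sides, product side less reactant side; in this class one molecule becomes two; 298.15 K, every species an ideal gas at 1 atm. This step's reaction energy is 12.2 kcal/mol in electronic energy and -3.5 kcal/mol in free energy: a correction of -15.7 kcal/mol. The entropy term alone comes to -13.6 kcal/mol: two molecules move and turn freely where one did, and what was vibration is now free motion; zero-point energy and thermal enthalpy make up the other -2.1 kcal/mol of the correction. Leaving the class aside and counting all 8,144 computed steps in which one molecule becomes two, none larger than 24 non-hydrogen atoms, the correction has a median of -15.1 kcal/mol, and four in five lie between -17.1 kcal/mol and -13.3 kcal/mol; without a class to go by, the estimate is the electronic reaction energy less 15.1 kcal/mol, give or take 2.0 kcal/mol. That margin comes from the steps counted, most of which lose a small molecule, and does not hold for every class: many steps that split a molecule take off about 18 kcal/mol. For the 93 steps counted in this class alone the correction has a median of -15.5 kcal/mol and spans -17.1 kcal/mol to -14.4 kcal/mol in four cases of five; the step told here stands inside that range. On a further step of the class the estimate of the reaction energy in free energy is its electronic reaction energy less 15.5 kcal/mol, give or take 1.6 kcal/mol (how far that range reaches from its median); such a margin covers the correction alone and says nothing of how accurate either reaction energy is. On this step, by the count of molecules alone, 12.2 kcal/mol less 15.1 kcal/mol gives -2.9 kcal/mol, 0.6 kcal/mol from the computed -3.5 kcal/mol: inside the count's margin of 2.0 kcal/mol. By the class's rule the estimate is 12.2 kcal/mol less 15.5 kcal/mol, or -3.3 kcal/mol: a gap of 0.2 kcal/mol to the computed -3.5 kcal/mol, inside that rule's margin of 1.6 kcal/mol; here the class's rule comes nearer. Oxidised sulfur needs a larger basis than def2-SVP. With the geometries unchanged, a better level, ωB97M-V/def2-TZVP, gives this step an electronic reaction energy of +20.0 kcal/mol. In free energy that makes +4.3 kcal/mol, which is uphill, not downhill.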